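The reactant `Fc1ccccc1[C@@H:8]1[CH:5]=[C:1](C(F)(F)F)[O:2]1` carries a trifluoromethyl group on C1 and an ortho-fluorophenyl group on C8; the product is `Fc1ccccc1/[CH:8]=[CH:5]/[C:1](C(F)(F)F)=[O:2]`. As drawn, from left to right, this step is a four-electron ring opening of a 2H-oxete.

In the reactant, O2, C1, C5 and C8 make up a ring of four atoms. C1-C5 is drawn as the ring's double bond, and C1 is bonded to O2 and to the carbon of the trifluoromethyl group, with no hydrogen of its own. C5 bears one hydrogen atom. C8 is the saturated ring carbon and a stereocentre, bonded to O2, C5, a hydrogen atom and the aryl group. On the product side, the ring is gone and the same four atoms form an open chain. The O2-C8 bond breaks, the one bond drawn as broken, and no new pair of atoms is joined. O2-C1 rises to a double bond, and O2 is now a carbonyl oxygen bonded to C1 alone. The product is a trifluoromethyl ketone, with C1 as its carbonyl carbon. C1-C5 drops to a single bond. C5-C8 rises to a double bond, drawn trans, with the aryl group on C8 and C1 on C5 on opposite sides. C8 is no longer a stereocentre, and it now bears one hydrogen atom, the aryl group and the double bond to C5.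

Only the level of the energy changes: the geometries are those of B3LYP-D3(BJ)/def2-SVP; a reaction energy is the difference between the reactant and the product, each at its lowest located minimum; electronic energies in the gas phase are used throughout. This step's reaction energy is -33.1 kcal/mol at B3LYP-D3(BJ)/def2-SVP and -33.7 kcal/mol at B3LYP-D3(BJ)/def2-TZVP, a shift of -0.6 kcal/mol. For this class (319 counted steps), the shift has its median at -0.9 kcal/mol; -1.8 kcal/mol to -0.1 kcal/mol holds eight of ten; this step, one of those counted, lies inside that span. For a further step in this class, its reaction energy at B3LYP-D3(BJ)/def2-SVP less 0.9 kcal/mol stands for the one at B3LYP-D3(BJ)/def2-TZVP; the margin is 0.9 kcal/mol, as far as that span reaches from the median; it is the shift's spread that the margin measures: how near either level comes to the true value is another matter. This step by the rule: -33.1 kcal/mol less 0.9 kcal/mol comes to -34.0 kcal/mol; the calculation at B3LYP-D3(BJ)/def2-TZVP has -33.7 kcal/mol, 0.3 kcal/mol away, inside the margin.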